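I start from the drawings. The amino member is `C[C:2](C)=[CH:3][N:5](N)[CH:9]=O`, the hydrogen member is `C[C:2](C)=[CH:3][NH:5][CH:9]=O`. In each, N5 carries the formyl carbon C9 and is joined to C3. C3 is double-bonded to C2, and C2 bears two methyl groups. The formyl group moves. N5-C9 breaks. C2-C9 forms. The reacting atoms make a ring of four atoms at the transition state. The one change sits directly on N5, an atom that gives up a bond: an amino group in one member, a hydrogen in the other.

What would one expect from that alone? The forecaster pictured C2 attacking C9 while N5 would take on positive character. It reasoned that the lone pair of the neighbouring amino nitrogen would push up the enamine system, so that C2 should attack better. It thought the amino group would also loosen the tie between N5 and the formyl group, so that this bond should stretch more readily. The forecaster argued that the neighbouring lone pair could share the positive character developing on N5. It expected some counterweight from a contact of the amino hydrogens with the formyl oxygen in the reactant. The forecaster concluded that the amino member would have the lower barrier, and that the margin would be a narrow one.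

I need a convention for what comes next: energies are given in electronic energy at ωB97M-V/def2-TZVP//B3LYP-D3(BJ)/def2-SVP in the gas phase, unless something else is named, and a barrier is counted from the minimum at the reactant end of the path. On the direction: the blind forecast that the amino member would have the lower barrier holds: the barrier in electronic energy above the minimum at the reactant end of the path at ωB97M-V/def2-TZVP//B3LYP-D3(BJ)/def2-SVP in the gas phase for the amino member, 73.1 kcal/mol, is lower than that for the hydrogen member, 74.9 kcal/mol. As for the size of the margin, the blind forecast of 2.0 kcal/mol for the gap by which the amino member would lie below the other, both barriers taken in electronic energy above the minimum at the reactant end of the path at ωB97M-V/def2-TZVP//B3LYP-D3(BJ)/def2-SVP in the gas phase, came out 0.2 kcal/mol too large, which counts as a hit. Stated from one member to the other, the barrier in electronic energy above the minimum at the reactant end of the path at ωB97M-V/def2-TZVP//B3LYP-D3(BJ)/def2-SVP in the gas phase of the amino member lies 1.8 kcal/mol below that of the hydrogen member.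

Now I look at each transition state. A note on terms: the charges are IAO charges and the bond orders are of Wiberg's kind, in the IAO basis, at B3LYP-D3(BJ)/def2-SVP. I take the bond at the changed atom, N5-C9, and set it against C2-C9. In the calculation, N5-C9 is further along than C2-C9 at the transition state of the amino member. Likewise, at the transition state of the hydrogen member, C2-C9 is less advanced than N5-C9. On position along the path, the transition state is central in both members. On how evenly the bonds change, the synchronicity at the transition state of the hydrogen member, 0.64, is larger than that at the transition state of the amino member, 0.45. I also note that the two members are about the same in the mean share of their change in bond order that the two forming and breaking bonds have made and the charge on C2, all at the transition state.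

Next the changed atom itself. The computed charges say that the charge on N5 at the transition state of the amino member, -0.22 e, is more positive than that at the transition state of the hydrogen member, -0.51 e. Where each step ends is my next stop: the reaction energy in electronic energy between the minima at the two ends of the path at ωB97M-V/def2-TZVP//B3LYP-D3(BJ)/def2-SVP in the gas phase for the hydrogen member, 13.6 kcal/mol, is higher than that for the amino member, 6.6 kcal/mol.

The migrating carbon remains. For it, the charge on C9 at the transition state of the amino member, 0.21 e, is more negative than that at the transition state of the hydrogen member, 0.27 e. Which charge on C9 goes with which barrier in this pair?

In this pair the lower barrier in electronic energy above the minimum at the reactant end of the path at ωB97M-V/def2-TZVP//B3LYP-D3(BJ)/def2-SVP in the gas phase goes with the less positive charge on C9 at the transition state.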